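In `C=[C:5]1[O:9][C:2](=O)[C@@:7]1(C)C(F)(F)F>>C=[C:5]=[O:9].C[C:7](C(F)(F)F)=[C:2]=O`, C7 carries a methyl group and a trifluoromethyl group, and an exocyclic methylene group is doubly bonded to C5. The reactant is a lactone with a four-membered ring. Going round that ring, C5 is joined to the ring oxygen O9, O9 to the carbonyl carbon C2, C2 to C7, and C7 back to C5. C7 has no hydrogen: its four bonds go to C2, C5 and the two groups, and it is the one stereocentre of the reactant. C5 has no hydrogen either, and C2 bears the carbonyl oxygen in addition to O9. The ring opens at two bonds that share no atom: C7-C5 breaks and C2-O9 breaks. Two molecules result, each a ketene. In the one, O9-C5 rises to a double bond, and C5 is now doubly bonded to both O9 and the methylene carbon. In the other, C7-C2 rises to a double bond, and C2 is now doubly bonded to both C7 and its carbonyl oxygen. C7, with its double bond to C2, is no longer a stereocentre.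

A card (the numbers of one class's reactions, counted together) of this reaction's class rests on 54 reactions that we have computed ourselves; each is, as drawn, a [2+2] cycloreversion of a 4-alkylidene beta-lactone to two ketenes; they all start from a beta-lactone with no group at position 3 and an exocyclic double bond at position 4 whose outer carbon bears either one group or methyl and a second group, a 4-isopropylidene beta-lactone with one group at position 3, or a 4-methylene beta-lactone with methyl and a second group at position 3. Measured from the minimum at the reactant end of the path, every barrier here is an electronic energy at ωB97M-V/def2-TZVP//B3LYP-D3(BJ)/def2-SVP in the gas phase. On the card the middle eight tenths of the barriers run from 45.1 kcal/mol to 54.1 kcal/mol, around a median of 49.7 kcal/mol. The card checks itself: one member is left out and estimated by the median of the rest, and so each in turn; the mean miss is 2.6 kcal/mol, and 52% of the members are met within two kcal/mol. Without this reaction in the count the card's median, its estimate, is 49.6 kcal/mol. For this reaction the calculation gives a barrier of 54.6 kcal/mol. Of the card's barriers eight in ten fill a range, and this one lies over its upper end. The estimate stands 5.0 kcal/mol too low, which is larger than the 2.6 kcal/mol that the card errs by on the mean. At the saddle point, for C7-C5 the card's middle eight tenths run from 1.61 Å to 1.77 Å, the card's estimate is 1.65 Å, the calculated length 1.78 Å; for C2-O9 the card's middle eight tenths run from 2.32 Å to 2.46 Å, the card's estimate is 2.42 Å, the calculated length 2.31 Å.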